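Look at which groups sit on the reacting atoms in this reaction: `c1c(ccc(C)c1)N1COc2c(cc(cc2)C(/[CH:5]=[CH:8]/c2c(Cl)cccc2)=O)C1.[cH:1]1[cH:4][cH:9]o[cH:2]1>>c1(ccc(C)cc1)N1COc2ccc(C(=O)[C@@H:5]3[C@@H:8](c4ccccc4Cl)[C@H:9]4O[C@@H:2]3[CH:1]=[CH:4]4)cc2C1`. C5 carries the carbonyl group and C8 carries the chlorophenyl ring, and a double bond joins those two atoms. In the furan, C9 and C2 are the carbons bonded to the ring oxygen, and C4 and C1 complete the ring. What has to change? C8-C9 forms and C5-C2 forms. In the product, C5-C8, C9-C4 and C1-C2 drop to single bonds and C4-C1 rises to a double bond.

The drawing shows a Diels-Alder reaction.

What would you expect from the drawing? The forecaster had the structures, the changing bonds, the method and the questions, but no number. The forecaster reasoned that the furan should be a poor partner, since the step would cost it its ring stabilisation. It thought the alkene only moderately activated by its single aryl ketone. The chlorophenyl group on C8 should add a further cost by giving up its conjugation with the alkene. The forecaster concluded that these costs should make the step harder.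

And the two new bonds? The forecaster reasoned that the carbonyl group polarises the alkene and makes C8 the electrophilic end. It expected C9 to attack there. It expected C8-C9 to be the shorter bond at the saddle point and C5-C2 the longer one. OrbMol v2 (a neural network potential) provided both geometries and energies. The potential was fitted to ωB97M-V with def2-TZVPD. Geometries and energies both include a correction from a small network taught on related steps at the potential's target DFT level.

What does the transition state look like? The computed structure has lengths of 2.01 Å for C8-C9 and 2.20 Å for C5-C2 at the saddle point. The guess of 2.05 Å for C8-C9 came out 0.04 Å too long. For the bond at the carbon that carries the carbonyl group, the forecast of 2.50 Å for C5-C2 came out 0.30 Å too long.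

Now look at the bonds themselves. GFN2-xTB provided both the charges and the Wiberg bond orders. The saddle point has a C8-C9 bond order of 0.43 at the saddle point, beside a C5-C2 bond order of 0.32. The alkene bond shows a C5-C8 bond order of 1.37. Inside the furan ring you find a C9-C4 bond order of 1.28, a C4-C1 bond order of 1.57 and a C1-C2 bond order of 1.31.

Which way does charge move between the partners? The furan has given up electron density at the saddle point, and the substrate has taken up electron density at the transition state.

Now for the energies. Gas-phase electronic energy is meant, measured from the separated molecules. How high is the climb? The calculation arrives at a barrier of 16.7 kcal/mol. The blind forecast of 21.0 kcal/mol for the barrier proved 4.3 kcal/mol too high. The barrier rests on one initial conformer.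

And the product? For the step as a whole, you have a reaction energy of -11.6 kcal/mol between the separate, relaxed molecules of both sides. The carbonyl group on the alkene lies under the diene (endo), and the other approach is not told here.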